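`CC(=O)[N-:2][N+:8](C)=[CH2:9].C[C:5](C#N)=[CH2:7]`

An acetyl group sits on the negatively charged N2 of `CC(=O)[N-:2][N+:8](C)=[CH2:9]`, and N2 is bonded to N8, which carries a methyl group and a formal positive charge and is joined by a double bond to the methylene carbon C9. In `C[C:5](C#N)=[CH2:7]`, C5 bears a methyl group and a cyano group and is joined by a double bond to the methylene carbon C7. The product side holds the single molecule `CC(=O)[N:2]1[N:8](C)[CH2:9][C@@:5](C)(C#N)[CH2:7]1`. As drawn, from left to right, this step is a 1,3-dipolar cycloaddition of an azomethine imine to an alkene. Two new bonds join the two molecules: C9-C5 links the methylene end of the azomethine imine to the carbon that bears the methyl and cyano groups, and N2-C7 links the acylated nitrogen to the methylene end of the alkene. C9-N8 drops to a single bond, and C5-C7 drops to a single bond. The product is a saturated ring of five atoms, N2, N8, C9, C5 and C7. Neither N2 nor N8 carries a formal charge on the product side. C5 bears four carbon substituents there, and the product is drawn with one defined configuration at that centre. The geometries come from B3LYP-D3(BJ)/def2-SVP and stay the same at both levels; reaction energies are differences between the separate, relaxed molecules of the two sides; all energies are electronic energies in the gas phase. The reaction energy of this step is -34.8 kcal/mol at B3LYP/def2-SVP, -43.8 kcal/mol at B3LYP-D3(BJ)/def2-SVP: a shift of -9.0 kcal/mol. Among the 238 steps counted for this class, the median shift is -8.8 kcal/mol, with eight of ten between -10.7 kcal/mol and -7.3 kcal/mol; this step is among those counted and lies inside that span. With a further step of this class in hand, its reaction energy at B3LYP/def2-SVP less 8.8 kcal/mol stands for the one at B3LYP-D3(BJ)/def2-SVP, allowing 1.9 kcal/mol, that span's farthest reach from its median; such a margin covers the move from one level to the other and says nothing of the error left at the second. Worked on this step, -34.8 kcal/mol less 8.8 kcal/mol makes -43.6 kcal/mol; the value computed at B3LYP-D3(BJ)/def2-SVP is -43.8 kcal/mol, a gap of 0.2 kcal/mol, inside the margin.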